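`Br[C:9]([CH:6]=[CH2:3])=[CH2:7].COC[C:4](C)=[S:5]`

Here are the bonds to make, C3-C4 and C7-S5, in the reaction as drawn: `Br[C:9]([CH:6]=[CH2:3])=[CH2:7].COC[C:4](C)=[S:5]>>COC[C@@:4]1(C)[CH2:3][CH:6]=[C:9](Br)[CH2:7][S:5]1`. Nothing is broken outright. Alongside the two new bonds, C4-S5 drops to a single bond, C3-C6 drops to a single bond and C9-C7 drops to a single bond, while C6-C9 rises to a double bond. The step drawn here, read from left to right, is a hetero-Diels-Alder reaction of a diene with a thiocarbonyl compound. The product is a six-membered ring holding sulfur, with the bromine on C9 and both the methyl and the methoxymethyl groups on C4.

The saddle point and the minima on both sides were optimised at B3LYP-D3(BJ)/def2-SVP, and every other level here is a single point on those geometries. At that saddle point the reacting atoms form a ring of six atoms, and the arrangement is endo. A synthetic chemist reading this wants a number to quote. How high is the barrier at each level, and how far does each figure sit from the one at the geometry's own level?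

Now the energies: what follows is electronic energy at B3LYP-D3(BJ)/def2-SVP in the gas phase, with each barrier counted from the separated molecules, wherever nothing else is named. On those structures the step has a barrier of 4.6 kcal/mol above the separated molecules, in electronic energy at B3LYP-D3(BJ)/def2-SVP in the gas phase. Now keep the structures and change the level. The first single point comes to a barrier of 15.4 kcal/mol above the separated molecules, in electronic energy at B3LYP/6-31G(d)//B3LYP-D3(BJ)/def2-SVP in the gas phase. The second brings a barrier of 8.3 kcal/mol above the separated molecules, in electronic energy at B3LYP-D3(BJ)/def2-TZVP//B3LYP-D3(BJ)/def2-SVP in the gas phase. The third stands at a barrier of 3.7 kcal/mol above the separated molecules, in electronic energy at PBE0-D3(BJ)/def2-SVP//B3LYP-D3(BJ)/def2-SVP in the gas phase. The last single point comes out as a barrier of 6.6 kcal/mol above the separated molecules, in electronic energy at PBE0-D3(BJ)/def2-TZVP//B3LYP-D3(BJ)/def2-SVP in the gas phase.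

Now the reaction energies, the product set against the two starting molecules. On the same structures, the step has a reaction energy that comes to -41.8 kcal/mol between the separate, relaxed molecules of the two sides, in electronic energy at B3LYP-D3(BJ)/def2-SVP in the gas phase. The first single point gives a reaction energy that comes to -31.9 kcal/mol between the separate, relaxed molecules of the two sides, in electronic energy at B3LYP/6-31G(d)//B3LYP-D3(BJ)/def2-SVP in the gas phase. The second has a reaction energy that comes to -36.1 kcal/mol between the separate, relaxed molecules of the two sides, in electronic energy at B3LYP-D3(BJ)/def2-TZVP//B3LYP-D3(BJ)/def2-SVP in the gas phase. The third shows a reaction energy that comes to -51.0 kcal/mol between the separate, relaxed molecules of the two sides, in electronic energy at PBE0-D3(BJ)/def2-SVP//B3LYP-D3(BJ)/def2-SVP in the gas phase. The last one brings a reaction energy that comes to -46.6 kcal/mol between the separate, relaxed molecules of the two sides, in electronic energy at PBE0-D3(BJ)/def2-TZVP//B3LYP-D3(BJ)/def2-SVP in the gas phase.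

Now back to the barrier, and to the gap between each single point and the geometry's own level. These are the figures to write down beside any quoted barrier, in the same order as before. For the first single point, set against B3LYP-D3(BJ)/def2-SVP, B3LYP/6-31G(d)//B3LYP-D3(BJ)/def2-SVP raises the barrier, counted from the separated molecules, by 10.8 kcal/mol; both barriers are in electronic energy in the gas phase. For the second, set against B3LYP-D3(BJ)/def2-SVP, B3LYP-D3(BJ)/def2-TZVP//B3LYP-D3(BJ)/def2-SVP raises the barrier, counted from the separated molecules, by 3.7 kcal/mol; both barriers are in electronic energy in the gas phase. For the third, set against B3LYP-D3(BJ)/def2-SVP, PBE0-D3(BJ)/def2-SVP//B3LYP-D3(BJ)/def2-SVP moves the barrier, counted from the separated molecules, by 0.9 kcal/mol: the two values count as about the same; both barriers are in electronic energy in the gas phase. And for the last, set against B3LYP-D3(BJ)/def2-SVP, PBE0-D3(BJ)/def2-TZVP//B3LYP-D3(BJ)/def2-SVP raises the barrier, counted from the separated molecules, by 2.0 kcal/mol; both barriers are in electronic energy in the gas phase.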